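`CC[C:4]#[N+:5][N-:9]C.C[C:7](c1ncco1)=[O:2]`

The nitrile imine carries an ethyl group on C4 and a methyl group on N9. N5 stands between these two atoms, joined to C4 by a triple bond and to N9 by a single bond, and the drawing puts a positive formal charge on N5 and a negative one on N9. The ketone has a methyl group and an oxazole ring on C7, which is double-bonded to O2. The ring is attached to C7 through its carbon between the ring nitrogen and the ring oxygen.

The two partners and the product, with their labelled atoms, are `CC[C:4]#[N+:5][N-:9]C.C[C:7](c1ncco1)=[O:2]>>CC[C:4]1=[N:5][N:9](C)[C@@:7](C)(c2ncco2)[O:2]1`. The step drawn here, read from left to right, is a 1,3-dipolar cycloaddition of a nitrile imine to a carbonyl group.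

Two bonds form, C4-O2 and N9-C7. The product has a new five-membered ring. That ring holds C4, N5, N9, C7 and O2; the ethyl group stays on C4 and N9 keeps its methyl group. C7 keeps its methyl group and the oxazole ring, and it is a stereocentre in the product as drawn. O2-C7 drops to a single bond. C4-N5 is drawn triple on the left and double on the right. The formal charges on N5 and N9 are gone from the drawing of the product.

Energies and bond orders now come in. For all that stands below, the level is B3LYP-D3(BJ)/def2-SVP in the gas phase, the energies are given in electronic energy and a barrier is counted from the complex of the two partners, unless something else is named. As for the bonds, by bond order is meant the Wiberg bond order in the IAO basis.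

How high is the barrier on the way from the complex of the two partners? The calculation gives a barrier that comes to 8.1 kcal/mol above the complex of the two partners, in electronic energy at B3LYP-D3(BJ)/def2-SVP in the gas phase. Beside it stands a barrier that comes to 7.7 kcal/mol above the complex of the two partners, in electronic energy at ωB97M-V/def2-TZVP//B3LYP-D3(BJ)/def2-SVP in the gas phase. The path has a single stage.

Where does the transition state lie in the stretch of changing bonds? In the calculation, 44% of the stretch of the path in which the bonds change lies before the transition state.

Is that position early or late, going by the forming bonds? Early or late is judged here by the bond orders: on average the two forming bonds have come 26% of their way at the transition state (early under 40%, late over 60%), which makes it early; the place on the way, in per cent of the stretch, is a second measure.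

What lengths and bond orders do C4-O2 and N9-C7 have in the stretch beyond the transition state? Once 49% of the stretch of the path in which the bonds change lies behind, the electronic energy at B3LYP-D3(BJ)/def2-SVP in the gas phase has come to 7.8 kcal/mol above the complex of the two partners; C4-O2 measures 2.02 Å (bond order 0.30), N9-C7 measures 2.15 Å (0.34).

What do the same two bonds, C4-O2 and N9-C7, reach toward the close of that stretch? Once 98% of that stretch lies behind, the energy has come to -31.2 kcal/mol; C4-O2 measures 1.41 Å (bond order 0.97), N9-C7 measures 1.61 Å (0.87). From the point at 98% of that stretch the energy has 8.1 kcal/mol yet to fall to the minimum at the product end of the path. Across the whole path the calculation arrives at a -39.3 kcal/mol reaction energy between the minima at the two ends of the path, in electronic energy at B3LYP-D3(BJ)/def2-SVP in the gas phase. For steps of this kind the more reliable ωB97M-V/def2-TZVP puts the reaction energy about 8 kcal/mol lower than B3LYP-D3(BJ)/def2-SVP does, which would make it about -47 kcal/mol for this step.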